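I look at what is drawn: `CC(C)[C:2]([CH+][CH:3]=[CH2:6])=[CH2:8]>>CC(C)[C:2]1=C[CH+:3][CH2:6][CH2:8]1`. An isopropyl group sits on C2. C2 also carries the methylene end C8 through a double bond. C3 is a CH, double-bonded to the methylene end C6. The positive charge is drawn on the CH between C2 and C3. On the right, C6 and C8 are joined, so a five-membered ring closes. C6-C8 forms. C6-C3 drops to a single bond, and so does C2-C8, while the bond from C2 to the central CH rises to a double bond. The isopropyl group stays on C2, and the charge is now drawn on C3.

The step drawn here, read from left to right, is a 4 pi electrocyclic ring closure of a pentadienyl cation.

Now the energy. The forecaster reasoned that trading a pi bond for a sigma bond should release energy. It expected the new ring and the smaller spread of the charge to pay back part of that. The forecaster thought the isopropyl group would stabilize the charge mainly in the product. That should make the step run further downhill. For the climb, the forecaster reasoned that the chain would have to curl into a U shape. It expected twisting the ends out of conjugation to cost energy as well. The forecaster judged the closure to be easy in itself, and it expected the isopropyl group to help already at the saddle point.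

I fix my terms. Energies are given in electronic energy at ωB97M-V/def2-TZVP//B3LYP-D3(BJ)/def2-SVP in the gas phase, unless something else is named, and a barrier is counted from the reactant at its lowest located minimum.

The calculation gives a barrier of 7.3 kcal/mol in electronic energy above the reactant at its lowest located minimum at ωB97M-V/def2-TZVP//B3LYP-D3(BJ)/def2-SVP in the gas phase. The blind forecast of 14.0 kcal/mol for the barrier in electronic energy above the reactant at its lowest located minimum at ωB97M-V/def2-TZVP//B3LYP-D3(BJ)/def2-SVP in the gas phase lies 6.7 kcal/mol over the calculated value.

I commit to that figure and move to the first correction. Now I have a barrier of 6.7 kcal/mol in electronic energy with zero-point energy above the reactant at its lowest located minimum at ωB97M-V/def2-TZVP//B3LYP-D3(BJ)/def2-SVP in the gas phase. Going from electronic energy to electronic energy with zero-point energy at B3LYP-D3(BJ)/def2-SVP in the gas phase moves the barrier, counted from the reactant at its lowest located minimum, by 0.6 kcal/mol, which counts as about the same.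

On to the next correction. I write down a barrier of 6.2 kcal/mol in enthalpy above the reactant at its lowest located minimum at ωB97M-V/def2-TZVP//B3LYP-D3(BJ)/def2-SVP in the gas phase. Going from electronic energy to enthalpy at B3LYP-D3(BJ)/def2-SVP in the gas phase lowers the barrier, counted from the reactant at its lowest located minimum, by 1.1 kcal/mol.

Then free energy, with every vibration harmonic. I get a barrier of 7.0 kcal/mol in free energy (harmonic, 1 atm) above the reactant at its lowest located minimum at ωB97M-V/def2-TZVP//B3LYP-D3(BJ)/def2-SVP in the gas phase. Going from electronic energy to free energy (harmonic, 1 atm) at B3LYP-D3(BJ)/def2-SVP in the gas phase moves the barrier, counted from the reactant at its lowest located minimum, by 0.3 kcal/mol, which counts as about the same.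

Now the low modes. In the treatment after Grimme, each vibration's entropy lies between that of a harmonic oscillator and that of a free rotor, closer to the rotor the softer the vibration, while zero-point energy and enthalpy stay harmonic. That leaves me with a barrier of 7.3 kcal/mol in free energy (low modes after Grimme, 1 atm) above the reactant at its lowest located minimum at ωB97M-V/def2-TZVP//B3LYP-D3(BJ)/def2-SVP in the gas phase. Going from electronic energy to free energy (low modes after Grimme, 1 atm) at B3LYP-D3(BJ)/def2-SVP in the gas phase moves the barrier, counted from the reactant at its lowest located minimum, by 0.1 kcal/mol, which counts as about the same.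

The standard state is the last switch. I note a barrier of 7.0 kcal/mol in free energy (harmonic, 1 M) above the reactant at its lowest located minimum at ωB97M-V/def2-TZVP//B3LYP-D3(BJ)/def2-SVP in the gas phase. Beside it I put a barrier of 7.3 kcal/mol in free energy (low modes after Grimme, 1 M) above the reactant at its lowest located minimum at ωB97M-V/def2-TZVP//B3LYP-D3(BJ)/def2-SVP in the gas phase.

Next I keep the geometries and swap the method. With the saddle point and the minima on both sides kept as optimised at B3LYP-D3(BJ)/def2-SVP, the barrier in electronic energy above the reactant at its lowest located minimum in the gas phase comes to 8.8 kcal/mol at B3LYP-D3(BJ)/def2-SVP, 8.4 kcal/mol at M06-2X/6-31G(d), 8.7 kcal/mol at M06-2X/def2-TZVP, 8.5 kcal/mol at ωB97X-D/def2-SVP and 7.3 kcal/mol at ωB97M-V/def2-TZVP.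

I check the shifts one by one. In electronic energy in the gas phase, the change from B3LYP-D3(BJ)/def2-SVP to M06-2X/6-31G(d)//B3LYP-D3(BJ)/def2-SVP moves the barrier, counted from the reactant at its lowest located minimum, by 0.4 kcal/mol, which counts as about the same. Then in electronic energy in the gas phase, the change from B3LYP-D3(BJ)/def2-SVP to M06-2X/def2-TZVP//B3LYP-D3(BJ)/def2-SVP moves the barrier, counted from the reactant at its lowest located minimum, by 0.1 kcal/mol, which counts as about the same. And in electronic energy in the gas phase, the change from B3LYP-D3(BJ)/def2-SVP to ωB97X-D/def2-SVP//B3LYP-D3(BJ)/def2-SVP moves the barrier, counted from the reactant at its lowest located minimum, by 0.3 kcal/mol, which counts as about the same.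

Now I follow the step to where it leads. I read a reaction energy of -33.4 kcal/mol in electronic energy between the minima at the two ends of the path at B3LYP-D3(BJ)/def2-SVP in the gas phase. Beside it stands a reaction energy of -37.1 kcal/mol in electronic energy between the minima at the two ends of the path at ωB97M-V/def2-TZVP//B3LYP-D3(BJ)/def2-SVP in the gas phase. The third figure is a reaction energy of -31.6 kcal/mol in electronic energy between the separate, relaxed molecules of the two sides at ωB97M-V/def2-TZVP//B3LYP-D3(BJ)/def2-SVP in the gas phase. The blind forecast of -14.0 kcal/mol for the reaction energy in electronic energy between the separate, relaxed molecules of the two sides at ωB97M-V/def2-TZVP//B3LYP-D3(BJ)/def2-SVP in the gas phase lies 17.6 kcal/mol over the calculated value.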